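The forecaster's first thought on seeing `CC[C:3]1=[CH:8][CH2:7][S:6](=O)(=O)[C@@H:4]1C>>CC/[C:3]([CH:8]=[CH2:7])=[CH:4]\C.O=[S:6]=O` was that the ring would shed its sulfur dioxide in one motion, with both carbon-sulfur bonds stretching at once. The step drawn here, read from left to right, is a cheletropic loss of sulfur dioxide from a 3-sulfolene to a diene.

Read the drawing atom by atom. The five-membered ring runs C3, C8, C7, S6, C4 and back to C3. S6 carries two oxygens, and those stay on it. C3 bears an ethyl group and holds the ring double bond to C8. C4 bears a methyl group and one hydrogen, while C7 is a plain methylene. On the way to the open chain, C7-S6 and C4-S6 break, C7-C8 rises to a double bond, C3-C4 rises to a double bond, and C8-C3 drops to a single bond. What leaves is `O=S=O`, and what stays is the diene `[CH2:7]=[CH:8]/[C:3](=[CH:4]/C)CC`. In that chain the four carbons C4, C3, C8 and C7 stand in a row, with the ethyl group on C3 and the methyl group on C4.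

The forecaster reasoned that the two breaking bonds would differ. It argued that the carbon ends would pick up partial radical character on the way. The methyl group on C4 should stabilise that character better than the hydrogens on C7 could. The forecaster concluded that C4-S6 should run ahead. It expected both bonds to be stretched well past their starting lengths at the transition state, with C4-S6 the longer of the two. The forecaster reasoned from the barrier of the unsubstituted ring of this kind. It expected the alkyl groups to bring that barrier down a little, chiefly through the methyl on C4. It also expected the step to cost energy overall. The forecaster concluded that the transition state would be central.

Now to the computed structures, beginning with the methylene end of the ring. The optimised path has C7-S6 measuring 1.84 Å at the reactant end of the path and C7-S6 measuring 2.41 Å at the transition state. The forecast of 2.28 Å for C7-S6 came out 0.13 Å too short, which counts as a hit. The methyl-bearing end of the ring shows C4-S6 measuring 1.85 Å at the reactant end of the path and C4-S6 measuring 2.18 Å at the transition state. The forecast of 2.52 Å for C4-S6 came out 0.34 Å too long. C7-S6 at the transition state, 2.41 Å, is longer than C4-S6, 2.18 Å. The forecast that C4-S6 would run ahead and be the longer of the two does not hold.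

Now the bonding. The charges are IAO charges and the bond orders are of Wiberg's kind, in the IAO basis, at B3LYP-D3(BJ)/def2-SVP. Where does the charge sit while the ring opens? The calculation places a charge of 1.90 e on S6 at the reactant end of the path and a charge of 1.51 e on S6 at the transition state. On the methyl-bearing side stand a charge of -0.28 e on C4 at the reactant end of the path and a charge of -0.18 e on C4 at the transition state. On the methylene side stand a charge of -0.44 e on C7 at the reactant end of the path and a charge of -0.31 e on C7 at the transition state.

The carbon frame of the coming diene shows a C7-C8 bond order of 1.43 and a C3-C4 bond order of 1.28, with a C8-C3 bond order of 1.46 between them. The two bonds on their way out show a C7-S6 bond order of 0.30 and a C4-S6 bond order of 0.41. C7-S6 has made 60% of its change in bond order, and C4-S6 has made 47% of its change in bond order. On average the two breaking bonds stand at 54% of their change in bond order, alongside a synchronicity of 0.87 at the transition state. The blind forecast that the transition state would be central holds: the transition state is central. Along the path the bonds change in one stage.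

That leaves the question of how high the climb is and what the whole step costs. Energies are given in electronic energy at ωB97M-V/def2-TZVP//B3LYP-D3(BJ)/def2-SVP in the gas phase, unless something else is named, and a barrier is counted from the minimum at the reactant end of the path. The step as a whole carries a reaction energy in electronic energy between the minima at the two ends of the path at ωB97M-V/def2-TZVP//B3LYP-D3(BJ)/def2-SVP in the gas phase that comes to 14.4 kcal/mol. The climb itself is a barrier in electronic energy above the minimum at the reactant end of the path at ωB97M-V/def2-TZVP//B3LYP-D3(BJ)/def2-SVP in the gas phase that comes to 32.5 kcal/mol. The blind forecast of 30.0 kcal/mol for the barrier in electronic energy above the minimum at the reactant end of the path at ωB97M-V/def2-TZVP//B3LYP-D3(BJ)/def2-SVP in the gas phase came out 2.5 kcal/mol too low.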